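What could the forecaster see, and what not? It saw the drawn structures, the list of bonds that change, the method and the medium. It saw no energy, no length and no bond order. The reactant is `[H]/N=C(\C)OCC=O` and the product is `CN[C-]=[O+]CC=O`; with labels the step is `[H]/[N:9]=[C:7](/OCC=O)[CH3:4]>>O=CC[O+]=[C-:7][NH:9][CH3:4]`.

What do the drawings alone say? The methyl carbon C4 sits on C7 in the reactant and on N9 in the product. C4-C7 breaks and C4-N9 forms. C7 keeps its oxygen neighbour and its nitrogen neighbour, and in the product it is drawn with a formal negative charge beside a formally positive oxygen. The three reacting atoms C4, C7 and N9 close a ring of three atoms at the saddle point.

How did the forecast go from there? The forecaster pictured the product as a divalent carbon centre supported by its nitrogen and oxygen neighbours. It reasoned that the way back from such a centre to the reactant should be strongly favourable in energy. The forecaster thought that the two neighbours would add somewhat to the barrier of the way back. The forward barrier was expected to be the cost of making the divalent carbon plus that reverse barrier. The forecaster reasoned that so costly a step should have a late transition state. The methyl group was expected to bridge C7 and N9, with the old bond already stretched long and the new one already fairly short.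

What has to be known to test this? The geometry of the saddle point comes before any energy. The calculation gives 1.88 Å for C4-N9 and 1.88 Å for C4-C7 at the transition state. For reference, the calculation gives C4-C7 measuring 1.50 Å at the reactant end of the path, and it gives C4-N9 measuring 1.46 Å at the product end of the path.

Do lengths alone tell how far each bond has changed? A bond order speaks to that, and it needs a definition: charges are IAO charges and bond orders are Wiberg bond orders in the IAO basis, at B3LYP-D3(BJ)/def2-SVP. The calculation gives a bond order of 0.51 for C4-N9 at the transition state and a bond order of 0.50 for C4-C7. On the scale of the whole change, the two forming and breaking bonds have made 51% of their change in bond order on average. As to the course of the path, the path has a single stage.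

How high is the climb? The convention has to be fixed beforehand: unless something else is named, an energy here is an electronic energy at M06-2X/def2-TZVP on geometries from B3LYP-D3(BJ)/def2-SVP in the gas phase, and a barrier is counted from the minimum at the reactant end of the path. The calculation gives a 99.6 kcal/mol barrier in electronic energy above the minimum at the reactant end of the path at M06-2X/def2-TZVP//B3LYP-D3(BJ)/def2-SVP in the gas phase. How does the product end stand against the reactant end? The calculation gives a reaction energy of 36.8 kcal/mol in electronic energy between the minima at the two ends of the path at M06-2X/def2-TZVP//B3LYP-D3(BJ)/def2-SVP in the gas phase. Does the choice of functional matter for the climb? By the calculation, on this one geometry the barrier in electronic energy above the minimum at the reactant end of the path in the gas phase comes to 102.1 kcal/mol at B3LYP-D3(BJ)/def2-SVP, 98.8 kcal/mol at ωB97M-V/def2-TZVP and 99.6 kcal/mol at M06-2X/def2-TZVP.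

Now the items one at a time. On the new bond: the blind forecast of 1.85 Å for C4-N9 at the transition state came out 0.03 Å too short, which counts as a hit. On the old bond: the forecast of 2.05 Å for C4-C7 came out 0.17 Å too long. On the place of the saddle point along the path: the blind forecast that the transition state would be late does not hold: the transition state is central. On the height of the climb: the blind forecast of 78.0 kcal/mol for the barrier in electronic energy above the minimum at the reactant end of the path at M06-2X/def2-TZVP//B3LYP-D3(BJ)/def2-SVP in the gas phase came out 21.6 kcal/mol too low.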